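Look at the reaction as drawn: `Fc1ccc([N:1]=[N+:3]=[N-:5])cc1.C[C:9](C)=[CH:8][N+](=O)[O-]>>C[C:9]1(C)[N:1](c2ccc(F)cc2)[N:3]=[N:5][C@H:8]1[N+](=O)[O-]`. What sits on the reacting atoms? N1, at one end of the azide, carries the 4-fluorophenyl ring, and N5 at the other end carries nothing. C9 bears two methyl groups, and C8 bears the nitro group and one hydrogen. Two bonds form, N1-C9 and N5-C8, and the product is a ring of five atoms.

Now swap the azide for `[N-:5]=[N+:3]=[N:1]c1c(F)c(F)c(F)c(F)c1F` and keep the alkene `CC(C)=C[N+](=O)[O-]`. What have you changed? Only the ring on N1, now the pentafluorophenyl group, and it stands directly on an atom that takes on a new bond.

What would you guess from the structures alone? The forecaster reasoned that N1 would act as the nucleophilic end of the azide and attack the electron-poor alkene. It reasoned that the bond from N1 would be the leading one. Five fluorines should pull electron density away from N1, and that should raise the barrier. The single para fluorine was thought to leave the azide's donor strength almost untouched. The forecaster concluded that the 4-fluorophenyl member would have the lower barrier, and it judged the size of the gap as well.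

What follows is electronic energy at ωB97M-V/def2-TZVP on geometries from B3LYP-D3(BJ)/def2-SVP in the gas phase, with each barrier counted from the separated molecules, wherever nothing else is named. The blind forecast that the 4-fluorophenyl member would have the lower barrier does not hold: the barrier in electronic energy above the separated molecules at ωB97M-V/def2-TZVP//B3LYP-D3(BJ)/def2-SVP in the gas phase for the 4-fluorophenyl member, 18.0 kcal/mol, is higher than that for the pentafluorophenyl member, 16.8 kcal/mol. Concerning the size, the blind forecast of 1.5 kcal/mol for the gap by which the 4-fluorophenyl member would lie below the other, both barriers taken in electronic energy above the separated molecules at ωB97M-V/def2-TZVP//B3LYP-D3(BJ)/def2-SVP in the gas phase, came out 2.7 kcal/mol too large. Across the pair, the barrier in electronic energy above the separated molecules at ωB97M-V/def2-TZVP//B3LYP-D3(BJ)/def2-SVP in the gas phase of the pentafluorophenyl member lies 1.2 kcal/mol below that of the 4-fluorophenyl member.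

What do you find at each transition state? The bond orders are of Wiberg's kind, in the IAO basis, at B3LYP-D3(BJ)/def2-SVP. Begin with N1-C9, the bond at the atom that carries the changed ring, and set N5-C8 beside it: N1-C9 at the transition state of the 4-fluorophenyl member, 2.11 Å, and N5-C8, 2.12 Å, are about the same. Turn to the other member: N1-C9 at the transition state of the pentafluorophenyl member, 2.13 Å, and N5-C8, 2.10 Å, are about the same. How do the two bonds stand within each member? At the transition state of the 4-fluorophenyl member, N1-C9 and N5-C8 are about equally far along, and at the transition state of the pentafluorophenyl member, N5-C8 and N1-C9 are about equally far along. Now compare the members directly: the two members are about the same in the N1-C9 distance, the N5-C8 distance, the share of its change in bond order that N1-C9 has made and the share of its change in bond order that N5-C8 has made, all at the transition state. And where on the path do these saddle points lie? The transition state is early in both members.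

Where does the step end? The reaction energy in electronic energy between the separate, relaxed molecules of the two sides at ωB97M-V/def2-TZVP//B3LYP-D3(BJ)/def2-SVP in the gas phase for the 4-fluorophenyl member, -26.6 kcal/mol, is higher than that for the pentafluorophenyl member, -28.3 kcal/mol.

One more question for you: how does the pair look with the method used for the geometries? The barrier in electronic energy above the separated molecules at B3LYP-D3(BJ)/def2-SVP in the gas phase for the 4-fluorophenyl member, 13.0 kcal/mol, is higher than that for the pentafluorophenyl member, 11.6 kcal/mol.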